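`C/[N:8]=[C:4](\C)[O:6][c:5]1ccccc1F`

C5-N8 forms and C5-O6 breaks: that is the core of turning `C/[N:8]=[C:4](\C)[O:6][c:5]1ccccc1F` into `C[C:4](=[O:6])[N:8](C)[c:5]1ccccc1F`, with the fluorinated ring moving from O6 over to N8. In the same step, O6-C4 rises to a double bond and C4-N8 drops to a single bond. The two methyl groups stay where they are, one on C4 and one on N8, and the fluorine stays on the ring carbon next to C5. The carbon-nitrogen double bond of the starting material is traded for the carbon-oxygen double bond of an amide.

Anyone planning this rearrangement wants one number for it, yet a calculation can hand over several for one and the same saddle point, all of them correct. Which number is meant when somebody says "the barrier"? How far does it move with the kind of energy quoted? What happens when the method changes, and what happens when a solvent surrounds the molecule? The free energy of activation, one of these kinds, is the gap in free energy between the starting minimum and the saddle point, and it is the quantity a rate is worked out from.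

Start with a convention. The level is ωB97M-V/def2-TZVP//B3LYP-D3(BJ)/def2-SVP in the gas phase and the energies are given in electronic energy, unless something else is named; a barrier is counted from the reactant at its lowest located minimum. On that footing, the saddle point of this aryl move stands at a 41.2 kcal/mol barrier in electronic energy above the reactant at its lowest located minimum at ωB97M-V/def2-TZVP//B3LYP-D3(BJ)/def2-SVP in the gas phase.

That figure treats the atoms as motionless, so the next stop is the vibrations. With zero-point energy counted, the step comes out at a 39.7 kcal/mol barrier in electronic energy with zero-point energy above the reactant at its lowest located minimum at ωB97M-V/def2-TZVP//B3LYP-D3(BJ)/def2-SVP in the gas phase. The enthalpy version is a 39.6 kcal/mol barrier in enthalpy above the reactant at its lowest located minimum at ωB97M-V/def2-TZVP//B3LYP-D3(BJ)/def2-SVP in the gas phase.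

Next, the calculation arrives at a 40.2 kcal/mol barrier in free energy (harmonic, 1 atm) above the reactant at its lowest located minimum at ωB97M-V/def2-TZVP//B3LYP-D3(BJ)/def2-SVP in the gas phase. With the other standard state, the figure is a 40.2 kcal/mol barrier in free energy (harmonic, 1 M) above the reactant at its lowest located minimum at ωB97M-V/def2-TZVP//B3LYP-D3(BJ)/def2-SVP in the gas phase. Handling the low modes separately brings a 39.9 kcal/mol barrier in free energy (low modes after Grimme, 1 atm) above the reactant at its lowest located minimum at ωB97M-V/def2-TZVP//B3LYP-D3(BJ)/def2-SVP in the gas phase. The last variant in this series is a 39.9 kcal/mol barrier in free energy (low modes after Grimme, 1 M) above the reactant at its lowest located minimum at ωB97M-V/def2-TZVP//B3LYP-D3(BJ)/def2-SVP in the gas phase.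

Now for the method. Keeping the structures of the saddle point and of the minima on both sides as B3LYP-D3(BJ)/def2-SVP gave them, the barrier in electronic energy above the reactant at its lowest located minimum in the gas phase is 40.7 kcal/mol at B3LYP-D3(BJ)/def2-SVP, 40.5 kcal/mol at B3LYP-D3(BJ)/def2-TZVP, 38.9 kcal/mol at PBE0-D3(BJ)/def2-TZVP and 41.2 kcal/mol at ωB97M-V/def2-TZVP. Read one by one, set against B3LYP-D3(BJ)/def2-SVP, B3LYP-D3(BJ)/def2-TZVP//B3LYP-D3(BJ)/def2-SVP moves the barrier, counted from the reactant at its lowest located minimum, by 0.2 kcal/mol, which counts as about the same, both in electronic energy in the gas phase. Next in line, set against B3LYP-D3(BJ)/def2-SVP, PBE0-D3(BJ)/def2-TZVP//B3LYP-D3(BJ)/def2-SVP lowers the barrier, counted from the reactant at its lowest located minimum, by 1.8 kcal/mol, both in electronic energy in the gas phase.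

And with a solvent around the molecule? For the toluene models, going from the gas phase to a conductor-like polarizable continuum model of toluene at B3LYP-D3(BJ)/def2-SVP, in electronic energy, lowers the barrier, counted from the reactant at its lowest located minimum, by 1.2 kcal/mol. The second toluene model has its own figure: going from the gas phase to the SMD (solvation model based on density) continuum model of toluene at B3LYP-D3(BJ)/def2-SVP, in electronic energy, lowers the barrier, counted from the reactant at its lowest located minimum, by 1.8 kcal/mol. Turning to acetonitrile, going from the gas phase to a conductor-like polarizable continuum model of acetonitrile at B3LYP-D3(BJ)/def2-SVP, in electronic energy, lowers the barrier, counted from the reactant at its lowest located minimum, by 2.3 kcal/mol. The second acetonitrile model completes the set: going from the gas phase to the SMD (solvation model based on density) continuum model of acetonitrile at B3LYP-D3(BJ)/def2-SVP, in electronic energy, lowers the barrier, counted from the reactant at its lowest located minimum, by 2.9 kcal/mol.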